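What is the barrier of this step, and how can one saddle point carry several different barriers?

Start with what the drawing shows: `Cc1ccc([NH2+:8][BH3-:9])cc1.C[N:7]=[CH2:4]>>Cc1ccc([NH:8][BH2:9])cc1.C[NH:7][CH3:4]`. N8 bears a methyl-substituted benzene ring, H8 and B9, and it has a positive formal charge. B9 bears H9 and two more hydrogens, and it has a negative formal charge. In the other molecule, N7 bears a methyl group and is doubly bonded to C4, a methylene end.

The step drawn here, read from left to right, is a transfer of two hydrogens from an amine borane to an imine.

Reading the drawing bond by bond, H8-N8 breaks and H8-N7 forms. B9-H9 breaks and H9-C4 forms, and C4-N7 drops to a single bond.

From these structures alone, what height might one guess? The forecaster reasoned that both hydrogens would move in one motion through a cyclic transition state. It reasoned that C4 should take the hydride and that N7 should take the proton. It expected the partial breaking of a strong boron-hydrogen bond to set the height of the barrier, and it thought that the match of polarity would ease the climb. For the energy of the whole step, the forecaster judged that the change on the boron partner would cost little. It expected the reduction of the carbon-nitrogen double bond to release much energy, so the step should be clearly downhill.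

Now to your second question. For this answer, the level is ωB97M-V/def2-TZVP//B3LYP-D3(BJ)/def2-SVP in the gas phase, the energies are given in electronic energy and a barrier is counted from the complex of the two partners, unless something else is named. On that footing, the saddle point stands at a barrier of 21.3 kcal/mol above the complex of the two partners, in electronic energy at ωB97M-V/def2-TZVP//B3LYP-D3(BJ)/def2-SVP in the gas phase. The blind forecast of 20.0 kcal/mol for the barrier in electronic energy above the complex of the two partners at ωB97M-V/def2-TZVP//B3LYP-D3(BJ)/def2-SVP in the gas phase came out 1.3 kcal/mol too low, which counts as a hit.

Now change the method alone: one set of structures, the saddle point and the minima on both sides as optimised at B3LYP-D3(BJ)/def2-SVP, gives a barrier in electronic energy above the complex of the two partners in the gas phase of 16.7 kcal/mol at B3LYP-D3(BJ)/def2-SVP, 20.8 kcal/mol at B3LYP/6-31G(d), 18.6 kcal/mol at B3LYP-D3(BJ)/6-31G(d) and 21.3 kcal/mol at ωB97M-V/def2-TZVP. Two of these values can also be read as shifts. With B3LYP-D3(BJ)/def2-SVP as the reference, B3LYP/6-31G(d)//B3LYP-D3(BJ)/def2-SVP gives a barrier, counted from the complex of the two partners, that is 4.1 kcal/mol higher, in electronic energy in the gas phase. Restoring the dispersion term to that functional and basis set, with B3LYP-D3(BJ)/def2-SVP as the reference, B3LYP-D3(BJ)/6-31G(d)//B3LYP-D3(BJ)/def2-SVP gives a barrier, counted from the complex of the two partners, that is 1.9 kcal/mol higher, in electronic energy in the gas phase.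

The medium comes last, with the method back at that of the geometries. The barrier, counted from the complex of the two partners, rises by 1.3 kcal/mol on the way from the gas phase into a conductor-like polarizable continuum model of acetonitrile, at B3LYP-D3(BJ)/def2-SVP, in electronic energy. A second continuum treatment of that solvent comes next: the barrier, counted from the complex of the two partners, moves by 0.9 kcal/mol on the way from the gas phase into the SMD (solvation model based on density) continuum model of acetonitrile, at B3LYP-D3(BJ)/def2-SVP, in electronic energy: the two values count as about the same. The other solvent gets both treatments as well. The barrier, counted from the complex of the two partners, moves by 0.9 kcal/mol on the way from the gas phase into a conductor-like polarizable continuum model of toluene, at B3LYP-D3(BJ)/def2-SVP, in electronic energy: the two values count as about the same. The barrier, counted from the complex of the two partners, moves by 0.9 kcal/mol on the way from the gas phase into the SMD (solvation model based on density) continuum model of toluene, at B3LYP-D3(BJ)/def2-SVP, in electronic energy: the two values count as about the same.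

That leaves the place where the step leads. The step carries a reaction energy of -26.8 kcal/mol between the minima at the two ends of the path, in electronic energy at B3LYP-D3(BJ)/def2-SVP in the gas phase. It also carries a reaction energy of -27.5 kcal/mol between the minima at the two ends of the path, in electronic energy at ωB97M-V/def2-TZVP//B3LYP-D3(BJ)/def2-SVP in the gas phase. The blind forecast of -18.0 kcal/mol for the reaction energy in electronic energy between the minima at the two ends of the path at ωB97M-V/def2-TZVP//B3LYP-D3(BJ)/def2-SVP in the gas phase came out 9.5 kcal/mol too high.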